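Reading `CC(=O)O[C:3](=[CH2:1])[CH-:4][N+:5]#[C:2]C>>CC(=O)O[C:3]1=[CH:4][N:5]=[C:2](C)[CH2:1]1`: one bond to make, C2-C1, and none to break outright; the other drawn changes are changes of bond order.

As drawn, from left to right, this step is a 1,5-electrocyclisation of a C-vinyl nitrile ylide.

The reactant `[CH2:1]=[C:3]([CH-:4][N+:5]#[C:2]C)OC(C)=O` is an open chain with two formal charges: a negative one on C4, which bears one hydrogen, and a positive one on N5. N5 is joined to C4 by a single bond and to C2 by a triple bond, and C2 carries a methyl group. C4 is also bonded to C3, which bears an acetoxy group through its ester oxygen and is double-bonded to C1, a terminal methylene carbon. In the step, C2-C1 closes the chain. C3-C1 drops to a single bond, and C4-C3 rises to a double bond. C2-N5, triple in the reactant, is drawn double in the product. The product `CC(=O)O[C:3]1=[CH:4][N:5]=[C:2](C)[CH2:1]1` is a neutral five-membered ring of C1, C2, N5, C4 and C3, with both formal charges gone, and C1 is now a ring methylene between C2 and C3.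

In this class one molecule passes through the saddle point; its barriers here are measured from the reactant at its lowest located minimum, at B3LYP-D3(BJ)/def2-SVP, gas phase, on that level's own geometries and harmonic frequencies. To the electronic barrier is added the change in zero-point energy, the energy that a molecule's vibrations keep even at absolute zero. A correction of -0.2 kcal/mol leads from this step's barrier of 14.0 kcal/mol in electronic energy to 13.8 kcal/mol with zero-point energy. 73 steps of the class are counted: their median correction is -0.5 kcal/mol, and four of five run from -0.6 kcal/mol to -0.3 kcal/mol; this step's correction lies over that range. A margin of 0.2 kcal/mol around the electronic barrier less 0.5 kcal/mol took in at least four in five of these steps: keep it for a further step. The rule's answer for this step is 13.5 kcal/mol, the calculated barrier 13.8 kcal/mol; they part by 0.3 kcal/mol: outside the margin.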